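`CO[B:1](OC)[C@@H:4]1[CH:3]=[CH:7][CH:8]=[C:5]1OC>>CO[B:1](OC)[C@:5]1(OC)[CH:4]=[CH:3][CH:7]=[CH:8]1`

`CO[B:1](OC)[C@H:4]1[CH:3]=[CH:7][CH:8]=[C:5]1c1ccncc1>>CO[B:1](OC)[C@@:5]1(c2ccncc2)[CH:4]=[CH:3][CH:7]=[CH:8]1`

Each of the two reactions drawn here, read from left to right, is a [1,5]-sigmatropic shift of a boryl group around a cyclopentadiene ring.

The methoxy member and the 4-pyridyl member share one framework: a ring of five carbon atoms with two carbon-carbon double bonds and one saturated ring carbon that bears a dimethoxyboryl group and a hydrogen. In both, the boron atom B1 carries two methoxy groups and stays bonded to them. In each reactant, B1 is bonded to C4, and C4 is bonded to both C3 and C5. C3 and C7 are joined by a double bond, as are C8 and C5. The same bonds change in both reactions: B1-C5 forms and B1-C4 breaks. In the ring, C4-C3 rises to a double bond, C8-C7 rises to a double bond, C5-C8 drops to a single bond and C7-C3 drops to a single bond. The one group that differs stands on C5. In the methoxy member it is a methoxy group, bonded through its oxygen; in the 4-pyridyl member it is a pyridine ring, bonded through the ring carbon opposite its nitrogen. C5 is an atom of the bond that forms, and it is the ring neighbour of C4, an atom of the bond that breaks. Each product is a cyclopentadiene with B1 and the changed group on one saturated ring carbon, C5, which bears no hydrogen, while C4 keeps its hydrogen.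

The two barriers have one kind of zero: the reactant at its lowest located minimum; the barriers are told in electronic energy, in the gas phase; both levels are asked on one set of geometries, optimised at B3LYP-D3(BJ)/def2-SVP; gaps of 1.0 kcal/mol or less are left uncalled. The methoxy member comes to a barrier of 25.1 kcal/mol at B3LYP-D3(BJ)/def2-SVP, the 4-pyridyl member to one of 21.9 kcal/mol; the 4-pyridyl member's is the lower by 3.2 kcal/mol. At ωB97M-V/def2-TZVP one finds a barrier of 25.3 kcal/mol for the methoxy member and of 20.2 kcal/mol for the 4-pyridyl member: the two lie 5.1 kcal/mol apart, and the 4-pyridyl member has the lower barrier. With the change of level the methoxy member's barrier moves by +0.2 kcal/mol and the 4-pyridyl member's by -1.7 kcal/mol; taken as the 4-pyridyl member's barrier less the methoxy member's, the gap is -3.2 kcal/mol at B3LYP-D3(BJ)/def2-SVP and -5.1 kcal/mol at ωB97M-V/def2-TZVP, a move of 1.9 kcal/mol. With 71 pairs of 53 reactions of this class counted, the median size of a barrier's move is 0.6 kcal/mol, that of a gap's move 0.6 kcal/mol; 0.9 kcal/mol or less holds for eight of ten gaps; where the gap is called at B3LYP-D3(BJ)/def2-SVP, in 45 pairs, the order holds at ωB97M-V/def2-TZVP in 31, turns in none and is too close to call in 14; this pair is one of those counted. Turning to a further pair of the class, the gap at ωB97M-V/def2-TZVP is usually found within 0.9 kcal/mol of the gap at B3LYP-D3(BJ)/def2-SVP; a single barrier moves no further here than a gap: 0.6 kcal/mol in the median against 0.6 kcal/mol; none of these numbers says how accurate either level is. Here the gap moves by 1.9 kcal/mol and so lies beyond the 0.9 kcal/mol that eight of ten keep; the 4-pyridyl member has the lower barrier at B3LYP-D3(BJ)/def2-SVP and at ωB97M-V/def2-TZVP alike: the order holds.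

How often such an estimate holds was counted on some computed cases of the class; for further cases it may hold less often.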